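`CC(C)=[N:8]/[N:5]=[C:7](/C)C#N`

C7-N8 forms. That is the one bond to be made, and as drawn none has to be broken. I start from `CC(C)=[N:8]/[N:5]=[C:7](/C)C#N`. Here N8 is doubly bonded to the carbon with two methyl groups and singly bonded to N5. N5 is doubly bonded to C7. C7 carries a methyl group and the cyano group.

Now I join C7 to N8. Both already hold N5, so a ring closes. The reacting atoms at the saddle point are C7, N5 and N8, a ring of three atoms. The product is `C[C-](C)[N+:8]1=[N:5][C@:7]1(C)C#N`. I read off its formal charges. N8 is positive. The carbon with the two methyl groups is negative and now holds N8 by a single bond. The double bond inside the product ring lies between N8 and N5, and C7-N5 drops to a single bond. C7 has become a stereocentre with four different neighbours.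

That is the step. Now the energies, and I fix the convention once: what follows is electronic energy at B3LYP-D3(BJ)/def2-SVP in the gas phase wherever nothing else is named, with each barrier counted from the minimum at the reactant end of the path. The geometries of the saddle point and of the minima on both sides come from B3LYP-D3(BJ)/def2-SVP. The other levels are single points on those geometries.

What is open? How high is the climb to the three-membered saddle point? How much does that number move when the level changes? Which way does it move?

I take the shifts, one level after another. For the M06-2X step, in electronic energy in the gas phase, the change from B3LYP-D3(BJ)/def2-SVP to M06-2X/def2-TZVP//B3LYP-D3(BJ)/def2-SVP moves the barrier, counted from the minimum at the reactant end of the path, by 0.9 kcal/mol, which counts as about the same. I commit to that and go on. For the ωB97M-V step, in electronic energy in the gas phase, the change from B3LYP-D3(BJ)/def2-SVP to ωB97M-V/def2-TZVP//B3LYP-D3(BJ)/def2-SVP raises the barrier, counted from the minimum at the reactant end of the path, by 1.4 kcal/mol.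

Now the barriers themselves, in the same order of levels. The calculation gives the following: on the geometries optimised at B3LYP-D3(BJ)/def2-SVP, the saddle point's and those of the minima on both sides, the barrier in electronic energy above the minimum at the reactant end of the path in the gas phase comes to 57.6 kcal/mol at B3LYP-D3(BJ)/def2-SVP, 58.5 kcal/mol at M06-2X/def2-TZVP and 59.0 kcal/mol at ωB97M-V/def2-TZVP.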